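The bonds at issue in `CC(=O)[C:5]#[N+:7][S-:4].C[C:2](c1ncco1)=[O:3]>>CC(=O)[C:5]1=[N:7][S:4][O:3][C@@:2]1(C)c1ncco1` are C5-C2 and S4-O3, and each of them forms. The step drawn here, read from left to right, is a 1,3-dipolar cycloaddition of a nitrile sulfide to a carbonyl group. This way round is one of two ways in which these two partners could add; calculation alone does not settle which way such partners take in an experiment. Partner A is `CC(=O)[C:5]#[N+:7][S-:4]`, which bears S4, C5 and N7, and partner B is `C[C:2](=[O:3])c1ncco1`, which bears C2 and O3. C2-O3 drops to a single bond, and C5-N7 is drawn triple on the left and double on the right. S4 carries the formal negative charge and N7 the formal positive charge as drawn. An acetyl group sits on C5. C2 carries a methyl group and an oxazole ring. In the product, C5, N7, S4, O3 and C2 make up one ring.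

Do the two new bonds take shape in one stage or in two? How far apart are their ends at the saddle point, and how far has each bond come? Which partner gives electrons, and what does it cost to bend each partner into shape? How high is the climb, and where does the step end?

Along the path the bonds change in one stage. The saddle point, with a single imaginary frequency of 455i cm-1, has 1.98 Å for C5-C2 and 2.39 Å for S4-O3 at the transition state. The bond orders are of Wiberg's kind, in the IAO basis and the charges are IAO charges, at B3LYP-D3(BJ)/def2-SVP. Read in those terms, the transition state has C5-C2 with a bond order of 0.43 at the transition state and S4-O3 with a bond order of 0.30. The multiple bonds of the two partners show C5-N7 with a bond order of 1.96 and C2-O3 with a bond order of 1.47. On the way from reactant to product, the transition state is central, with a synchronicity of 0.87 at the transition state.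

As for the electrons, partner A has given up 0.21 e of charge at the transition state, and partner B has taken up 0.21 e of charge at the transition state. At S4 the path runs from a charge of -0.03 e on S4 at the reactant end of the path to a charge of 0.33 e on S4 at the transition state. Among the frontier orbitals, the gap from the HOMO of partner A to the LUMO of partner B at B3LYP-D3(BJ)/def2-SVP, 4.6 eV, and the gap from the HOMO of partner B to the LUMO of partner A at B3LYP-D3(BJ)/def2-SVP, 4.6 eV, are about the same.

Energies come next. What follows is free energy (low modes after Grimme, 1 atm) at ωB97M-V/def2-TZVP on geometries from B3LYP-D3(BJ)/def2-SVP in the gas phase, with each barrier counted from the complex of the two partners, wherever nothing else is named. The electronic distortion energy of partner B at B3LYP-D3(BJ)/def2-SVP in the gas phase, 17.4 kcal/mol, is smaller than that of partner A, 22.7 kcal/mol. The 22.7 kcal/mol of electronic energy to distort partner A, the 17.4 kcal/mol of electronic energy to distort partner B and the electronic interaction energy of -24.4 kcal/mol between them add up to the barrier of 15.7 kcal/mol in electronic energy above the separated molecules at B3LYP-D3(BJ)/def2-SVP in the gas phase. The climb comes out as a 27.9 kcal/mol barrier in free energy (low modes after Grimme, 1 atm) above the complex of the two partners at ωB97M-V/def2-TZVP//B3LYP-D3(BJ)/def2-SVP in the gas phase. The step closes with a reaction energy that comes to -17.3 kcal/mol in free energy (low modes after Grimme, 1 atm) between the minima at the two ends of the path at ωB97M-V/def2-TZVP//B3LYP-D3(BJ)/def2-SVP in the gas phase.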